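Nothing is taken on trust here; the drawings come before anything else. The first reaction is `N[c:10]1[cH:3]o[c:1](=O)[nH:2]1>>[H]/[N:2]=[C:10](\N)[C@@H:3]1O[C:1]1=O` and the second reaction is `C[C@H]1N[C@H]1[C@H:7]1C[NH:5]1>>C[C@H]1N[C@H]1[C-:7]1C[NH2+:5]1`.

Turn to the first reaction. What goes in, `N[c:10]1[cH:3]o[c:1](=O)[nH:2]1`, is a single five-membered ring. Going round it, C10 is bonded to C3, C3 to the ring oxygen, the ring oxygen to C1, C1 to N2, and N2 back to C10. C10 carries an amino group outside the ring, C1 carries a carbonyl oxygen, C3 carries one hydrogen and N2 carries one hydrogen. Count the bonds to hydrogen and check the count: two in the amino group, one on C3, one on N2, four in all.

Now the product, `[H]/[N:2]=[C:10](\N)[C@@H:3]1O[C:1]1=O`. C1-C3 forms. Both carbons were held by the same ring oxygen, so the new bond closes a small ring. It is a three-membered ring of two carbons and one oxygen. N2-C1 breaks, and the old ring is open. N2-C10 rises to a double bond and C10-C3 drops to a single bond. What is left outside the small ring is C10, now bearing the amino group, a double bond to N2 and a single bond to C3; N2 still has its hydrogen. No hydrogen changes its partner: the four bonds to hydrogen of the start are all there at the end. The four atoms whose bonds change, C1, N2, C10 and C3, form a ring of four at the saddle point.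

The level is ωB97M-V/def2-TZVP on geometries from B3LYP-D3(BJ)/def2-SVP in the gas phase throughout; each barrier is counted from the minimum at the reactant end of the path. Zero-point and thermal terms come from a frequency calculation at B3LYP-D3(BJ)/def2-SVP, at 298.15 K. The first reaction's barrier in kcal/mol: electronic energy 68.4; with zero-point energy 65.6; enthalpy 65.7; free energy (harmonic, 1 atm) 65.5; free energy (low modes after Grimme, 1 M) 65.5.

The second reaction starts from `C[C@H]1N[C@H]1[C@H:7]1C[NH:5]1`. Two three-membered rings, each made of two carbons and one nitrogen, are joined by a single carbon-carbon bond. One ring carries a methyl group; the other holds C7, N5 and a methylene carbon. C7 is the carbon that links to the methyl-bearing ring, and it carries H7. N5 is bonded to C7 directly and carries one hydrogen of its own. The bonds to hydrogen, counted one by one: three in the methyl group, one on each of the three ring carbons that have a single hydrogen, two on the methylene carbon, one on each nitrogen, ten in all.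

C7-H7 breaks and N5-H7 forms. The hydrogen moves to the neighbouring atom and nothing else in the skeleton is redrawn: both rings and the methyl group stand in `C[C@H]1N[C@H]1[C-:7]1C[NH2+:5]1` exactly where they stood. What is new at the end is a pair of formal charges: C7, left with three bonds, is drawn with a negative charge, and N5, now with two hydrogens and four bonds, with a positive one.

For the second reaction, in kcal/mol: 68.0 in electronic energy, 64.1 with zero-point energy, 64.2 as an enthalpy, 64.0 as a free energy (harmonic, 1 atm), 64.0 as a free energy (low modes after Grimme, 1 M). A move of the standard state from 1 atm to 1 M changes neither free-energy barrier: one species goes in and one saddle point comes out in each reaction. Apart from the standard state, the last step moves the first reaction's barrier by 0.0 and the second's by 0.0 kcal/mol: the low modes' treatment after Grimme.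

Read off the drawings, in the second reaction a hydrogen is among the atoms whose bonds form or break, in the first reaction none is; both start from one molecule and end as one. The drawings differ in much else, and a sceptic keeps the list open. The ring rearrangement reworks its skeleton: a five-membered ring goes and a three-membered ring comes, one bond between heavy atoms is made and one is given up. The hydrogen shift leaves every bond between heavy atoms in place. One molecule holds oxygen, a carbonyl group and an amino group; the other holds only carbon, nitrogen and hydrogen. One product is drawn free of formal charges, the other with two. Alike are these points: three-membered rings appear in both, nitrogen is among the named atoms in both, and the number of atoms is unchanged from start to end in each.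

A sceptic asks where each case stands among its relatives, and in the calculation the first reaction's zero-point step, -2.8 kcal/mol, lies between the first and the last tenth of the 2,894 reactions from one molecule with no hydrogen among the atoms whose bonds form or break, whose changing bonds close a ring of four: median -1.9, first and last tenth -3.3 and -0.8 kcal/mol. Turning to C7, H7 and N5, among the 624 reactions from one molecule, where a hydrogen goes from carbon to nitrogen, the zero-point step has a median of -3.9 and its first and last tenth at -4.9 and -3.1 kcal/mol: the second reaction's, -3.9 kcal/mol, lies between these two tenths. For the ring rearrangement and the hydrogen shift as a pair, zero-point energy shifts the second reaction's barrier by -3.9 and the first reaction's by -2.8 kcal/mol; 1.1 kcal/mol lies between the two steps, and the lower one is the second reaction's. The bonds to hydrogen have been counted off the drawings already, and in the computed structures the first reaction has four modes above 2,500 cm-1 in the reactant and four at the saddle point; the second has ten and nine; in both the first count equals the number of bonds to hydrogen atoms. C7-H7 breaks in the hydrogen shift, and of the two zero-point steps the modes above 2,500 cm-1 give 0.0 in the first reaction and -4.6 kcal/mol in the second, 4.6 kcal/mol apart, the lower in the second reaction; all other modes together give -2.8 in the first and +0.7 kcal/mol in the second. Beyond the one pair, the zero-point step is the lower where a hydrogen is among the atoms whose bonds form or break, as in 79 of 100 pairs of this kind. The modes above 2,500 cm-1 are the stretches of the bonds to hydrogen; in the second reaction the hydrogen whose bond breaks has no such stretch at the saddle point, and that stretch's zero-point energy comes off the barrier. With the ring rearrangement and the hydrogen shift placed side by side, the two barriers, within 1.0 kcal/mol of each other in electronic energy, lie 1.5 kcal/mol apart in free energy (low modes after Grimme, 1 M), the first reaction's the higher.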